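Look at the step as drawn, and read off the neighbours of each reacting atom: `Cc1ccc2nc(Oc3ccc(C#N)cc3)c([CH:10]=[O:2])cc2c1.C/[CH:4]=[CH:8]/[N:3]1CCC[C@H]1C(=O)[OH:1]>>Cc1ccc2nc(Oc3ccc(C#N)cc3)c([C@H:10]([OH:2])[C@H:4](C)/[CH:8]=[N+:3]3\CCC[C@H]3C(=O)[O-:1])cc2c1`. Begin with the substrate. C10 is the aldehyde carbon, double-bonded to O2, and it sits on a fused ring system that holds a ring nitrogen. A ring carbon beside the one that bears C10 carries an oxygen, and that oxygen links to a benzene ring with a cyano group. Now the propanal proline enamine. What sits on C4? A methyl group, and C4 is double-bonded to C8. C8 is bonded to N3, a member of a five-membered ring. The ring carbon beside N3 carries the carboxylic acid group, and H1 sits on its O1. A neural network potential, OrbMol v2, did the calculation.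

Which bonds change as drawn? C10-C4 forms, O2-H1 forms and H1-O1 breaks. C8-C4 drops to a single bond, C10-O2 drops to a single bond, and N3-C8 rises to a double bond. In the product N3 carries a formal positive charge and the carboxylate group a formal negative charge. This is an addition of a proline enamine to an aldehyde.

Two questions are open. How high is the barrier of this step? And does your answer depend on what you count from and on the kind of energy you quote?

In this lecture we use barriers start at the separated molecules and are given as gas-phase electronic energy, unless said otherwise.

How high, then? The saddle point stands at a -0.3 kcal/mol barrier in electronic energy above the separated molecules. Only one starting conformer was followed. What happens if you count from the two partners once they have bound? Counted from the complex of the two partners the barrier in electronic energy is 12.4 kcal/mol higher than counted from the separated molecules. The same saddle point then has a 12.1 kcal/mol barrier in electronic energy above the complex of the two partners. Counted from the separated molecules this barrier is negative: the two first bind to the complex, and the saddle point still lies below where they started. A fit to DFT on like steps has the saddle point lowered by three tenths of a kcal/mol.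

Now turn to the kind of energy, and leave the bare electronic energy behind. Free energy (low modes after Grimme, 1 atm) in place of electronic energy raises the barrier, counted from the separated molecules, by 16.4 kcal/mol. That gives a 16.1 kcal/mol barrier in free energy (Grimme, 1 atm) above the separated molecules. A standard state fixes the concentration at which each dissolved species is counted when you quote its free energy. What does a change of standard state do? Free energy (low modes after Grimme, 1 M) in place of electronic energy raises the barrier, counted from the separated molecules, by 14.5 kcal/mol. You now have a 14.2 kcal/mol barrier in free energy (Grimme, 1 M) above the separated molecules.

And where does the step lead? It has a reaction energy of -0.3 kcal/mol in electronic energy between the minima at the two ends of the path. The potential's model is ωB97M-V/def2-TZVPD.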